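`C[Si](C)(C)C[C:9]1=[CH:1][C@H:2](C)[O:3]1>>C[Si](C)(C)C[C:9](/[CH:1]=[CH:2]/C)=[O:3]`

`C[C@@H:2]1[CH:1]=[C:9](C2CCC2)[O:3]1>>C/[CH:2]=[CH:1]/[C:9](C1CCC1)=[O:3]`

Each of the two reactions drawn here, read from left to right, is a four-electron ring opening of a 2H-oxete.

Single change between the two: the group on C9, a methylene carrying a silicon with three methyls in the (trimethylsilyl)methyl member, and a saturated ring of four carbons, attached through one of them, in the cyclobutyl member. Each reactant has a four-membered ring of three carbons and one oxygen, with one carbon-carbon double bond in it. Round the ring with labels: C9 is double-bonded to C1, C1 is bonded to C2, C2 to O3, and O3 back to C9. C2 bears a methyl and a hydrogen, C1 a hydrogen. In both reactions O3-C2 breaks, and that is the one bond lost; no new bond forms between atoms that were apart. O3-C9 rises to a double bond, C1-C2 rises to a double bond, and C9-C1 drops to a single bond. The changed group sits on C9, which is bonded to O3, one end of the breaking bond, and is itself no end of it. Both products are open-chain enones: C9 is now a ketone carbon carrying O3, the changed group and C1, and C1-C2 is an E double bond with the methyl on C2.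

The geometries come from B3LYP-D3(BJ)/def2-SVP for both levels; all barriers here are electronic energies in the gas phase; the two barriers have one kind of zero: the reactant at its lowest located minimum; gaps of 1.0 kcal/mol or less are left uncalled.

At B3LYP-D3(BJ)/def2-SVP, the (trimethylsilyl)methyl member has a barrier of 22.3 kcal/mol and the cyclobutyl member one of 24.7 kcal/mol, a gap of 2.4 kcal/mol with the (trimethylsilyl)methyl member as the lower.

The (trimethylsilyl)methyl member comes to a barrier of 20.6 kcal/mol at B3LYP-D3(BJ)/def2-TZVP, the cyclobutyl member to one of 22.2 kcal/mol: the two lie 1.6 kcal/mol apart, and the (trimethylsilyl)methyl member has the lower barrier.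

With the change of level the (trimethylsilyl)methyl member's barrier moves by -1.7 kcal/mol and the cyclobutyl member's by -2.5 kcal/mol; the gap, the cyclobutyl member's barrier less the (trimethylsilyl)methyl member's, goes from +2.4 kcal/mol to +1.6 kcal/mol: a move of 0.8 kcal/mol.

Taking the counted pairs of the class together, 368 pairs of 264 reactions, a barrier's move has a median size of 1.8 kcal/mol, a gap's move one of 0.3 kcal/mol, and eight of ten gaps move by no more than 0.6 kcal/mol; 296 of the pairs have a gap that is called at B3LYP-D3(BJ)/def2-SVP: at B3LYP-D3(BJ)/def2-TZVP the order is kept in 291 of these, turned round in none and too close to call in 5; the count holds this pair too.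

Should a further pair of this class come up, take the gap at B3LYP-D3(BJ)/def2-SVP as the estimate of the gap at B3LYP-D3(BJ)/def2-TZVP, usually to within 0.6 kcal/mol; a barrier by itself moves by 1.8 kcal/mol in the median, at least twice as far as a gap (0.3 kcal/mol); the 0.6 kcal/mol comes from the spread of the gaps' moves and holds nothing of the error of either level.

For this pair the gap's move is 0.8 kcal/mol: beyond the 0.6 kcal/mol of eight in ten; the order of the two holds, with the (trimethylsilyl)methyl member the lower at B3LYP-D3(BJ)/def2-SVP as at B3LYP-D3(BJ)/def2-TZVP.

How often such an estimate holds was counted on some computed cases of the class; for further cases it may hold less often.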